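The forecaster could see the structures, the bonds that change, the level, the medium and what was asked; it could see no number of the calculation. The drawn reaction, with labels on the reacting atoms, is `CC(C)/[CH:5]=[S+:9]/[O-:7].CN(C)C(=O)[C:2]#[CH:4]>>CC(C)[C@H:5]1[S:9][O:7][C:2](C(=O)N(C)C)=[CH:4]1`. As drawn, from left to right, this step is a 1,3-dipolar cycloaddition of a sulfine (a thiocarbonyl oxide) to an alkyne. Partner A is `CC(C)/[CH:5]=[S+:9]/[O-:7]`, which bears C5, O7 and S9, and partner B is `[CH:4]#[C:2]C(=O)N(C)C`, which bears C2 and C4.

What can be read from the drawing alone? On the left, C5 bears the isopropyl group and is double-bonded to S9. S9 carries a positive formal charge and is joined to O7, which carries a negative one. In partner B, C4 is the terminal carbon of the triple bond, and C2 bears the dimethylamide group. On the right stands a five-membered ring of C5, S9, O7, C2 and C4, with a double bond between C2 and C4 and now a single bond between C5 and S9. C5-C4 and O7-C2 are the two bonds that form.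

From there the forecaster had to reason. The forecaster reasoned that C5 would be the nucleophilic end of partner A. The forecaster reasoned that C4 should be the electrophilic site because attack there would leave the negative charge on C2 beside the amide group. The forecaster concluded that C5-C4 should be the shorter of the two forming bonds at the transition state and that O7-C2 should be the longer one. It guessed a distance for each. The forecaster judged the sulfine moderately reactive and the alkyne somewhat sluggish, and it guessed a barrier above the complex from that. The forecaster assumed a strongly exergonic step because a new ring with a carbon-carbon double bond would replace a triple bond. It concluded that the transition state should be central.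

Four things now need a number: two lengths, the position of the transition state and the height of the barrier. What has to be known first is the geometry of the saddle point. The optimised structure has C5-C4 measuring 2.09 Å at the transition state. The forecast of 2.15 Å for C5-C4 is 0.06 Å longer than the calculated value and counts as a hit. The other forming bond needs the same check, and the calculated saddle point has O7-C2 measuring 2.36 Å. The forecast of 2.45 Å for O7-C2 is 0.09 Å longer than the calculated value and counts as a hit. The closed ring offers a yardstick, with C5-C4 measuring 1.51 Å at the product end of the path and O7-C2 measuring 1.36 Å.

Can a length alone settle how much bond is present? A second measure is needed. By bond order is meant the Wiberg bond order in the IAO basis, by charge the IAO charge, at B3LYP-D3(BJ)/def2-SVP. At the saddle point the calculation sees a bond order of 0.41 for C5-C4 at the transition state and a bond order of 0.22 for O7-C2. And the bonds that the two partners bring with them? They stand at a bond order of 1.31 for C5-S9, a bond order of 2.45 for C4-C2 and a bond order of 1.18 for S9-O7.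

How far has each forming bond come on its way to the ring? C5-C4 has made 40% of its change in bond order, and O7-C2 has made 21% of its change in bond order. On average the two forming bonds stand at 30% of their change in bond order, with a synchronicity of 0.68 at the transition state. The blind forecast that the transition state would be central does not hold: the transition state is early. Does the path stop anywhere on the way? The path runs in one stage, and along the path C5-C4 changes before O7-C2.

What happens to the atoms at the two ends of the forming carbon-oxygen bond? The calculation starts from O7 with a charge of -0.81 e at the reactant end of the path and arrives at O7 with a charge of -0.73 e at the transition state. Its partner atom goes from C2 with a charge of -0.07 e at the reactant end of the path to C2 with a charge of -0.01 e at the transition state.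

Before any height can be trusted, the terms of the energies must be clear. What follows is free energy (low modes after Grimme, 1 atm) at ωB97M-V/def2-TZVP on geometries from B3LYP-D3(BJ)/def2-SVP in the gas phase wherever nothing else is named, with each barrier counted from the complex of the two partners. What does it cost to bring each partner into its saddle-point shape? The electronic distortion energy of partner B at B3LYP-D3(BJ)/def2-SVP in the gas phase, 8.4 kcal/mol, is smaller than that of partner A, 12.9 kcal/mol. What stands against that cost? Between the two bent partners the calculation finds an electronic interaction energy of -13.9 kcal/mol between the two distorted partners at the transition state at B3LYP-D3(BJ)/def2-SVP in the gas phase. Which pairing of frontier orbitals has the narrower spacing? The gap from the HOMO of partner A to the LUMO of partner B at B3LYP-D3(BJ)/def2-SVP, 5.7 eV, is larger than the gap from the HOMO of partner B to the LUMO of partner A at B3LYP-D3(BJ)/def2-SVP, 4.9 eV.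

Where does the path end, once the ring has closed? The step comes out with a reaction energy in free energy (low modes after Grimme, 1 atm) between the minima at the two ends of the path at ωB97M-V/def2-TZVP//B3LYP-D3(BJ)/def2-SVP in the gas phase that comes to -40.9 kcal/mol. That leaves the climb itself. A first figure for it is a barrier of 7.3 kcal/mol in electronic energy above the separated molecules at B3LYP-D3(BJ)/def2-SVP in the gas phase. The figure that answers the question of the height is a barrier of 27.3 kcal/mol in free energy (low modes after Grimme, 1 atm) above the complex of the two partners at ωB97M-V/def2-TZVP//B3LYP-D3(BJ)/def2-SVP in the gas phase. The blind forecast of 23.0 kcal/mol for the barrier in free energy (low modes after Grimme, 1 atm) above the complex of the two partners at ωB97M-V/def2-TZVP//B3LYP-D3(BJ)/def2-SVP in the gas phase lies 4.3 kcal/mol under the calculated value.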